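Look first at what sits on the reacting atoms. In the azide `N#CC[N:6]=[N+:1]=[N-:2]` the labels run N6, N1, N2 along the chain: N6 carries a methylene group with a cyano group on it, N1 is the central nitrogen with the formal positive charge, and N2 is the bare terminal nitrogen with the formal negative charge. In the alkyne `[CH:5]#[C:4]Br`, C4 bears the bromine and C5 bears the hydrogen. So each partner has two different ends. How can those ends meet?

You have two orientations, and in each of them two new carbon-nitrogen bonds form and a five-membered ring closes. On the substituted carbon at substituted nitrogen path, N6-C4 forms and N2-C5 forms, and the product is `N#CC[n:6]1[n:1][n:2][cH:5][c:4]1Br`, with the bromine on the ring carbon next to N6. On the substituted carbon at terminal nitrogen path, N6-C5 forms and N2-C4 forms, and the product is `N#CC[n:6]1[cH:5][c:4](Br)[n:2][n:1]1`, with the bromine on the ring carbon next to N2. Same two molecules, same ring size, different place for the bromine.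

Which orientation would you pick from the drawing alone? The forecaster reasoned from the structures alone. The forecaster mistook N2 for the nucleophilic end of the azide, which is in fact the substituted nitrogen, N6. It reasoned that the bromine would polarize the triple bond and leave C4 the electron-poor carbon. From those premises it argued that the natural match would be N2 with C4 and N6 with C5. The forecaster thought that the other orientation would force the bromine and the cyanomethyl group toward each other across the forming ring, and that this contact would raise the barrier. On the same mistaken premise about the azide, it judged that pairing N2 with C5 would also be a worse electronic match. The forecaster expected that the substituted carbon at terminal nitrogen path would have the lower barrier, and it guessed a size for the gap.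

Barriers are counted from the separated molecules; unless something else is named they are given in electronic energy, in the gas phase, at ωB97M-V/def2-TZVP//B3LYP-D3(BJ)/def2-SVP. On the order of the two barriers, the blind forecast that the substituted carbon at terminal nitrogen path would have the lower barrier does not hold: the barrier in electronic energy above the separated molecules at ωB97M-V/def2-TZVP//B3LYP-D3(BJ)/def2-SVP in the gas phase on the substituted carbon at terminal nitrogen path, 20.3 kcal/mol, is higher than that on the substituted carbon at substituted nitrogen path, 18.9 kcal/mol. The blind forecast of 1.5 kcal/mol for the gap by which the substituted carbon at terminal nitrogen path would lie below the other, both barriers taken in electronic energy above the separated molecules at ωB97M-V/def2-TZVP//B3LYP-D3(BJ)/def2-SVP in the gas phase, came out 2.9 kcal/mol too large.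

The substituted carbon at substituted nitrogen path is favoured over the substituted carbon at terminal nitrogen path, of the paths computed. Put as one figure, the barrier in electronic energy above the separated molecules at ωB97M-V/def2-TZVP//B3LYP-D3(BJ)/def2-SVP in the gas phase of the substituted carbon at substituted nitrogen path lies 1.4 kcal/mol below that of the substituted carbon at terminal nitrogen path.

Now you want to see the saddle points themselves. Before you read how far the forming bonds have come, fix the terms: by bond order is meant the Wiberg bond order in the IAO basis, at B3LYP-D3(BJ)/def2-SVP. Take the forming bonds of the first orientation: N6-C4 at the transition state of the substituted carbon at substituted nitrogen path, 2.20 Å, and N2-C5, 2.22 Å, are about the same. Does either bond run ahead there? At the transition state of the substituted carbon at substituted nitrogen path, N6-C4 and N2-C5 are about equally far along. Now turn to the other orientation, where each carbon has swapped its nitrogen partner. N2-C4 at the transition state of the substituted carbon at terminal nitrogen path, 2.24 Å, is longer than N6-C5, 2.19 Å. And the progress of those two bonds? At the transition state of the substituted carbon at terminal nitrogen path, N6-C5 and N2-C4 are about equally far along.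

How do the two paths compare overall at the saddle point? The two paths are about the same in the mean share of their change in bond order that the two forming bonds have made and the synchronicity, all at the transition state, and the transition state is early in both paths.

And the products at the end of each path? The reaction energy in electronic energy between the separate, relaxed molecules of the two sides at ωB97M-V/def2-TZVP//B3LYP-D3(BJ)/def2-SVP in the gas phase on the substituted carbon at terminal nitrogen path, -76.6 kcal/mol, and that on the substituted carbon at substituted nitrogen path, -76.1 kcal/mol, are about the same.

One more pair of barriers for you to set beside the first: the barrier in electronic energy above the separated molecules at B3LYP-D3(BJ)/def2-SVP in the gas phase on the substituted carbon at terminal nitrogen path, 14.9 kcal/mol, is higher than that on the substituted carbon at substituted nitrogen path, 13.1 kcal/mol.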